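`C=C/[CH:3]=[N+:4](/C)[O-:5].C/[CH:8]=[CH:1]/CO`

Study notes, this step. The ring to keep in view at the transition state has five atoms: C3, N4 and O5 from the one molecule, C1 and C8 from the other, in this reaction: `C=C/[CH:3]=[N+:4](/C)[O-:5].C/[CH:8]=[CH:1]/CO>>C=C[C@H:3]1[N:4](C)[O:5][C@@H:8](C)[C@@H:1]1CO`. As drawn, from left to right, this step is a 1,3-dipolar cycloaddition of a nitrone to an alkene. C3 carries the vinyl group and N4 a methyl group; C8 carries a methyl group and C1 the hydroxymethyl group. Two bonds form, C3-C1 and O5-C8. C3-N4 drops to a single bond, and C1-C8 drops to a single bond as well. The saddle point is exo, with methyl as the reference group. What I want straight for later: how high is this barrier, and what does the phrase mean for one saddle point? How far does the number move with the kind of energy, and how far with the level?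

Fix the convention at the start: unless something else is named, an energy here is an electronic energy at ωB97M-V/def2-TZVP on geometries from B3LYP-D3(BJ)/def2-SVP in the gas phase and a barrier is counted from the separated molecules. On that footing, the calculation gives a barrier of 16.3 kcal/mol at ωB97M-V/def2-TZVP//B3LYP-D3(BJ)/def2-SVP in the gas phase, in electronic energy, above the separated molecules.

Now go through the kinds of energy, one at a time. With zero-point energy in the count, the step has a barrier of 17.9 kcal/mol at ωB97M-V/def2-TZVP//B3LYP-D3(BJ)/def2-SVP in the gas phase, in electronic energy with zero-point energy, above the separated molecules. The barrier, counted from the separated molecules, rises by 1.6 kcal/mol when electronic energy with zero-point energy takes the place of electronic energy at B3LYP-D3(BJ)/def2-SVP in the gas phase. The enthalpy of activation is the heat content of the saddle point minus that of the separated molecules, taken at constant pressure. In enthalpy, the step has a barrier of 17.1 kcal/mol at ωB97M-V/def2-TZVP//B3LYP-D3(BJ)/def2-SVP in the gas phase, in enthalpy, above the separated molecules. The barrier, counted from the separated molecules, moves by 0.8 kcal/mol when enthalpy takes the place of electronic energy at B3LYP-D3(BJ)/def2-SVP in the gas phase: the two values count as about the same.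

Free energy brings two further choices, the treatment of low modes and the standard state. The harmonic treatment yields a barrier of 31.3 kcal/mol at ωB97M-V/def2-TZVP//B3LYP-D3(BJ)/def2-SVP in the gas phase, in free energy (harmonic, 1 atm), above the separated molecules. The barrier, counted from the separated molecules, rises by 15.0 kcal/mol when free energy (harmonic, 1 atm) takes the place of electronic energy at B3LYP-D3(BJ)/def2-SVP in the gas phase. Low modes after Grimme, at that same standard state, give a barrier of 31.7 kcal/mol at ωB97M-V/def2-TZVP//B3LYP-D3(BJ)/def2-SVP in the gas phase, in free energy (low modes after Grimme, 1 atm), above the separated molecules. The barrier, counted from the separated molecules, rises by 15.4 kcal/mol when free energy (low modes after Grimme, 1 atm) takes the place of electronic energy at B3LYP-D3(BJ)/def2-SVP in the gas phase. Now the other standard state. The harmonic treatment there yields a barrier of 29.4 kcal/mol at ωB97M-V/def2-TZVP//B3LYP-D3(BJ)/def2-SVP in the gas phase, in free energy (harmonic, 1 M), above the separated molecules. The barrier, counted from the separated molecules, rises by 13.1 kcal/mol when free energy (harmonic, 1 M) takes the place of electronic energy at B3LYP-D3(BJ)/def2-SVP in the gas phase. Low modes after Grimme there give a barrier of 29.8 kcal/mol at ωB97M-V/def2-TZVP//B3LYP-D3(BJ)/def2-SVP in the gas phase, in free energy (low modes after Grimme, 1 M), above the separated molecules. The barrier, counted from the separated molecules, rises by 13.5 kcal/mol when free energy (low modes after Grimme, 1 M) takes the place of electronic energy at B3LYP-D3(BJ)/def2-SVP in the gas phase.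

Next, hold the geometries fixed and swap the level. With the saddle point and the minima on both sides kept as optimised at B3LYP-D3(BJ)/def2-SVP, the barrier in electronic energy above the separated molecules in the gas phase comes to 11.0 kcal/mol at B3LYP-D3(BJ)/def2-SVP, 15.4 kcal/mol at M06-2X/6-311+G(d,p), 18.1 kcal/mol at M06-2X/def2-TZVP, 19.0 kcal/mol at ωB97X-D/def2-TZVP and 16.3 kcal/mol at ωB97M-V/def2-TZVP. Taking the shifts one at a time, in electronic energy in the gas phase, the change from B3LYP-D3(BJ)/def2-SVP to M06-2X/6-311+G(d,p)//B3LYP-D3(BJ)/def2-SVP raises the barrier, counted from the separated molecules, by 4.4 kcal/mol. Then, in electronic energy in the gas phase, the change from B3LYP-D3(BJ)/def2-SVP to M06-2X/def2-TZVP//B3LYP-D3(BJ)/def2-SVP raises the barrier, counted from the separated molecules, by 7.1 kcal/mol. And then, in electronic energy in the gas phase, the change from B3LYP-D3(BJ)/def2-SVP to ωB97X-D/def2-TZVP//B3LYP-D3(BJ)/def2-SVP raises the barrier, counted from the separated molecules, by 8.0 kcal/mol.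

Where does the step lead? The product `C=C[C@@H]1[C@@H](CO)[C@H](C)ON1C` holds a five-membered ring. The step ends with a reaction energy of -13.7 kcal/mol at B3LYP-D3(BJ)/def2-SVP in the gas phase, in electronic energy, between the minima at the two ends of the path. It also has a reaction energy of -23.1 kcal/mol at ωB97M-V/def2-TZVP//B3LYP-D3(BJ)/def2-SVP in the gas phase, in electronic energy, between the minima at the two ends of the path.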